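Take the groups on the reacting atoms in this step, as drawn: `CC(C)(C)[C:8]#[N+:1][CH-:2]/[CH:9]=[N:4]/C>>CC(C)(C)[c:8]1[n:4](C)[cH:9][cH:2][n:1]1`. What sits on C8? A tert-butyl group, and C8 is triple-bonded to N1, which carries the formal positive charge. Next to N1 stands C2, with the formal negative charge, and C2 is joined to C9. And at the other end of the chain? There you find N4, double-bonded to C9 and carrying a methyl group. Which bond has to form? C8-N4. In the product the tert-butyl group stands on C8 and the methyl group on N4, in a five-membered ring of C8, N1, C2, C9 and N4.

The step drawn here, read from left to right, is a ring closure of a C-imidoyl nitrile ylide to an imidazole.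

You should know where the structures come from. The saddle point and the minima on both sides were optimised at B3LYP-D3(BJ)/def2-SVP, and every other level here is a single point on those geometries. Two questions are open for you. How high is the barrier to this ring closure? And how far does that number differ from level to level?

The setting, unless another is named: electronic energy, B3LYP-D3(BJ)/def2-SVP, the gas phase, with a barrier measured from the reactant at its lowest located minimum.

Begin at the geometry's own level, where the calculation gives a barrier of 2.3 kcal/mol at B3LYP-D3(BJ)/def2-SVP in the gas phase, in electronic energy, above the reactant at its lowest located minimum. Where does the step end? It ends with a -55.4 kcal/mol reaction energy at B3LYP-D3(BJ)/def2-SVP in the gas phase, in electronic energy, between the reactant and the product, each at its lowest located minimum.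

Now go through the single points, one name after another. The first of them yields a barrier of 3.3 kcal/mol at B3LYP/6-31G(d)//B3LYP-D3(BJ)/def2-SVP in the gas phase, in electronic energy, above the reactant at its lowest located minimum. For the whole step you get a -52.1 kcal/mol reaction energy at B3LYP/6-31G(d)//B3LYP-D3(BJ)/def2-SVP in the gas phase, in electronic energy, between the reactant and the product, each at its lowest located minimum.

Next comes the level that shares its basis set with the geometry's own, and it puts forward a barrier of 2.2 kcal/mol at PBE0-D3(BJ)/def2-SVP//B3LYP-D3(BJ)/def2-SVP in the gas phase, in electronic energy, above the reactant at its lowest located minimum. Its figure for the whole step is a -62.9 kcal/mol reaction energy at PBE0-D3(BJ)/def2-SVP//B3LYP-D3(BJ)/def2-SVP in the gas phase, in electronic energy, between the reactant and the product, each at its lowest located minimum. From B3LYP-D3(BJ)/def2-SVP to PBE0-D3(BJ)/def2-SVP//B3LYP-D3(BJ)/def2-SVP the barrier, counted from the reactant at its lowest located minimum, moves by 0.1 kcal/mol: the two values count as about the same; both barriers are in electronic energy in the gas phase.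

What happens with one functional on two basis sets? On the first basis set you have a barrier of 2.2 kcal/mol at M06-2X/6-31G(d)//B3LYP-D3(BJ)/def2-SVP in the gas phase, in electronic energy, above the reactant at its lowest located minimum. The step then ends with a -63.7 kcal/mol reaction energy at M06-2X/6-31G(d)//B3LYP-D3(BJ)/def2-SVP in the gas phase, in electronic energy, between the reactant and the product, each at its lowest located minimum. From B3LYP-D3(BJ)/def2-SVP to M06-2X/6-31G(d)//B3LYP-D3(BJ)/def2-SVP the barrier, counted from the reactant at its lowest located minimum, moves by 0.1 kcal/mol: the two values count as about the same; both barriers are in electronic energy in the gas phase.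

On the second basis set you have a barrier of 2.2 kcal/mol at M06-2X/6-311+G(d,p)//B3LYP-D3(BJ)/def2-SVP in the gas phase, in electronic energy, above the reactant at its lowest located minimum. The step then ends with a -62.1 kcal/mol reaction energy at M06-2X/6-311+G(d,p)//B3LYP-D3(BJ)/def2-SVP in the gas phase, in electronic energy, between the reactant and the product, each at its lowest located minimum. From B3LYP-D3(BJ)/def2-SVP to M06-2X/6-311+G(d,p)//B3LYP-D3(BJ)/def2-SVP the barrier, counted from the reactant at its lowest located minimum, moves by 0.1 kcal/mol: the two values count as about the same; both barriers are in electronic energy in the gas phase.

One name remains, and with it you meet a barrier of 1.6 kcal/mol at ωB97X-D/6-311+G(d,p)//B3LYP-D3(BJ)/def2-SVP in the gas phase, in electronic energy, above the reactant at its lowest located minimum. For the whole step it offers a -62.3 kcal/mol reaction energy at ωB97X-D/6-311+G(d,p)//B3LYP-D3(BJ)/def2-SVP in the gas phase, in electronic energy, between the reactant and the product, each at its lowest located minimum. From B3LYP-D3(BJ)/def2-SVP to ωB97X-D/6-311+G(d,p)//B3LYP-D3(BJ)/def2-SVP the barrier, counted from the reactant at its lowest located minimum, moves by 0.7 kcal/mol: the two values count as about the same; both barriers are in electronic energy in the gas phase.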